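What happens when this alkyne meets boron trichloride, and what barrier does the calculation give for the step?

Let us read the drawing, beginning with the groups at the reacting atoms: `O=[N+]([O-])c1cccc(C[C:3]#[CH:1])c1.Cl[B:6](Cl)[Cl:2]>>O=[N+]([O-])c1cccc(C/[C:3](=[CH:1]/[B:6](Cl)Cl)[Cl:2])c1`. The alkyne is a benzene ring with two substituents, a nitro group and, meta to it, a methylene group that carries the triple bond. The nitro group is drawn with a positive nitrogen and a negative oxygen. C1 is the terminal carbon of that triple bond and bears one hydrogen. C3 is its internal carbon and bears the methylene group, so the ring stands one carbon away from C3. The second molecule is boron trichloride: B6 bears three chlorine atoms, and Cl2 is the one of them that reacts.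

As drawn, from left to right, this step is a haloboration of an alkyne, boron and the halogen adding to one side over four centres.

Four atoms take part in the bond changes: C1, C3, B6 and Cl2. C1-B6 forms, joining the boron to the terminal carbon. C3-Cl2 forms, joining the chlorine to the internal carbon. B6-Cl2 breaks, which takes the chlorine off boron. C1-C3, a triple bond in the alkyne, is a double bond in the product. The new molecule is `O=[N+]([O-])c1cccc(C/[C:3]([Cl:2])=[CH:1]/[B:6](Cl)Cl)c1`: C1 now bears a dichloroboryl group, and C3 bears a chlorine atom. Across the new double bond, as drawn, B6 and Cl2 stand on the same side, and the methylene group stands opposite B6.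

Geometries from B3LYP-D3(BJ)/def2-SVP; on them electronic energies in the gas phase, barriers from the separated molecules. The barrier of this step: 8.2 kcal/mol at B3LYP-D3(BJ)/def2-SVP; 13.0 kcal/mol at ωB97M-V/def2-TZVP; the move, +4.8 kcal/mol. In its class 87 steps are computed alike, median move +4.5 kcal/mol; between +3.1 kcal/mol and +5.2 kcal/mol fall eight of ten moves: this step lies inside that span. Take the barrier at B3LYP-D3(BJ)/def2-SVP of a next step computed alike and add the median of its class; the barrier at ωB97M-V/def2-TZVP should lie within 1.4 kcal/mol of that: of the steps counted, eight of ten or more bear that out. With no median added, this step's two barriers, 8.2 kcal/mol and 13.0 kcal/mol, are 4.8 kcal/mol apart; with the median added the sum reads 12.7 kcal/mol and misses by 0.3 kcal/mol: within the allowance. This step is itself among the 87 steps counted.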